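Look at the reacting atoms in `O=c1o[cH:4][cH:7][cH:6][cH:3]1.CC/[CH:2]=[CH:9]\C>>CC[C@@H:2]1[C@H:4]2OC(=O)[C@H:3]([CH:6]=[CH:7]2)[C@@H:9]1C`. In the pyrone ring, C3 sits next to the carbonyl carbon, and C4 carries the ring oxygen. On the alkene, C2 bears the ethyl group and C9 bears the methyl group. What must change? Two bonds form, C3-C9 and C4-C2. C3-C6, C7-C4 and C9-C2 each drop to a single bond, and C6-C7 rises to a double bond. As drawn, from left to right, this step is a Diels-Alder reaction of a 2-pyrone with an alkene.

Where was the saddle point found? It was optimised, with the minima on both sides, at B3LYP-D3(BJ)/def2-SVP in the gas phase, and every other level you meet here is a single point on those geometries. So how high is the barrier at each level, and how far does the number differ from level to level? And what of the reaction energy? Keep one convention in mind as we go. Barriers are counted from the separated molecules; unless something else is named they are given in electronic energy, in the gas phase, at B3LYP-D3(BJ)/def2-SVP.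

Take the shifts before the barriers, one functional after another and one basis set after another. What does the plain B3LYP name on the same basis set do to the barrier? With B3LYP-D3(BJ)/def2-SVP as the reference, B3LYP/def2-SVP//B3LYP-D3(BJ)/def2-SVP gives a barrier, counted from the separated molecules, that is 11.9 kcal/mol higher, in electronic energy in the gas phase. What about a second functional on that basis set? With B3LYP-D3(BJ)/def2-SVP as the reference, ωB97X-D/def2-SVP//B3LYP-D3(BJ)/def2-SVP gives a barrier, counted from the separated molecules, that is 2.7 kcal/mol higher, in electronic energy in the gas phase. And when that functional gets a different basis set? With B3LYP-D3(BJ)/def2-SVP as the reference, ωB97X-D/6-311+G(d,p)//B3LYP-D3(BJ)/def2-SVP gives a barrier, counted from the separated molecules, that is 4.3 kcal/mol higher, in electronic energy in the gas phase. Now a functional and a basis set that you have yet to meet. With B3LYP-D3(BJ)/def2-SVP as the reference, ωB97M-V/def2-TZVP//B3LYP-D3(BJ)/def2-SVP gives a barrier, counted from the separated molecules, that is 4.0 kcal/mol higher, in electronic energy in the gas phase.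

Now the barriers themselves, in that order. The geometry's own level gives you a 16.3 kcal/mol barrier above the separated molecules, in electronic energy at B3LYP-D3(BJ)/def2-SVP in the gas phase. Then you have a 28.2 kcal/mol barrier above the separated molecules, in electronic energy at B3LYP/def2-SVP//B3LYP-D3(BJ)/def2-SVP in the gas phase. Next comes a 19.0 kcal/mol barrier above the separated molecules, in electronic energy at ωB97X-D/def2-SVP//B3LYP-D3(BJ)/def2-SVP in the gas phase. After it stands a 20.6 kcal/mol barrier above the separated molecules, in electronic energy at ωB97X-D/6-311+G(d,p)//B3LYP-D3(BJ)/def2-SVP in the gas phase. The final entry is a 20.3 kcal/mol barrier above the separated molecules, in electronic energy at ωB97M-V/def2-TZVP//B3LYP-D3(BJ)/def2-SVP in the gas phase.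

What about the two ends of the step? Go through the levels again. You begin with a reaction energy of -24.2 kcal/mol between the separate, relaxed molecules of the two sides, in electronic energy at B3LYP-D3(BJ)/def2-SVP in the gas phase. Then you have a reaction energy of -13.7 kcal/mol between the separate, relaxed molecules of the two sides, in electronic energy at B3LYP/def2-SVP//B3LYP-D3(BJ)/def2-SVP in the gas phase. Next comes a reaction energy of -32.4 kcal/mol between the separate, relaxed molecules of the two sides, in electronic energy at ωB97X-D/def2-SVP//B3LYP-D3(BJ)/def2-SVP in the gas phase. After it stands a reaction energy of -29.0 kcal/mol between the separate, relaxed molecules of the two sides, in electronic energy at ωB97X-D/6-311+G(d,p)//B3LYP-D3(BJ)/def2-SVP in the gas phase. The final entry is a reaction energy of -29.4 kcal/mol between the separate, relaxed molecules of the two sides, in electronic energy at ωB97M-V/def2-TZVP//B3LYP-D3(BJ)/def2-SVP in the gas phase.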